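Two bonds are at stake in `CS[C:6](=[S:2])[O:9][CH2:5]/[CH:3]=[CH:4]/OC(C)C>>CS[C:6]([S:2][C@H:4](OC(C)C)[CH:3]=[CH2:5])=[O:9]`: S2-C4 has to be made and O9-C5 has to be broken. The step drawn here, read from left to right, is a [3,3] rearrangement of an O-allylic thiono compound to the S-allylic thiolo compound, drawn as one step.

Read the left side with me. What is S2 bonded to? Only C6, which also carries O9 and a methylthio group. And O9? It links C6 to C5, the methylene end of the allylic chain. That chain runs on through C3 to C4, and C4 bears the isopropoxy group. Now look at the right side. S2 sits on C4, and the isopropoxy group is still there on the same carbon. C6-O9 rises to a double bond, and S2-C6 drops to a single bond. At the other end of the drawing, C5-C3 rises to a double bond, and C3-C4 drops to a single bond.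

How high is the barrier to this change, and how far does that number differ from level to level? Those are your open questions. Here the level is B3LYP-D3(BJ)/def2-SVP in the gas phase, energies are told in electronic energy and a barrier is measured from the reactant at its lowest located minimum, save where something else is named. The saddle point and the minima on both sides were optimised at B3LYP-D3(BJ)/def2-SVP, and every other level here is a single point on those geometries. At the saddle point, the reacting atoms S2, C6, O9, C5, C3 and C4 form a ring of six atoms, in a boat shape.

What does the geometry's own level give you? The calculation arrives at a barrier of 16.2 kcal/mol in electronic energy above the reactant at its lowest located minimum at B3LYP-D3(BJ)/def2-SVP in the gas phase. Next comes a barrier of 18.4 kcal/mol in electronic energy above the reactant at its lowest located minimum at B3LYP/def2-SVP//B3LYP-D3(BJ)/def2-SVP in the gas phase. And the remaining level? There you read a barrier of 24.1 kcal/mol in electronic energy above the reactant at its lowest located minimum at M06-2X/6-31G(d)//B3LYP-D3(BJ)/def2-SVP in the gas phase.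

What about the two ends of the path? For the whole step, the geometry's own level yields a reaction energy of -9.2 kcal/mol in electronic energy between the reactant and the product, each at its lowest located minimum at B3LYP-D3(BJ)/def2-SVP in the gas phase. Next stands a reaction energy of -7.7 kcal/mol in electronic energy between the reactant and the product, each at its lowest located minimum at B3LYP/def2-SVP//B3LYP-D3(BJ)/def2-SVP in the gas phase. The remaining level brings a reaction energy of -7.3 kcal/mol in electronic energy between the reactant and the product, each at its lowest located minimum at M06-2X/6-31G(d)//B3LYP-D3(BJ)/def2-SVP in the gas phase.

Now set the barriers against the geometry's own level. What does the dispersion term do here? At B3LYP-D3(BJ)/def2-SVP, in electronic energy, the D3(BJ) dispersion term lowers the barrier, counted from the reactant at its lowest located minimum, by 2.2 kcal/mol. And the remaining level? In electronic energy in the gas phase, the change from B3LYP-D3(BJ)/def2-SVP to M06-2X/6-31G(d)//B3LYP-D3(BJ)/def2-SVP raises the barrier, counted from the reactant at its lowest located minimum, by 7.9 kcal/mol.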